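We put the whole step on the board: `[Rh+2:1]<-1<-2<-3<-4([O:5]C(C(C)(C)C)=[O:2])(<-[n:6]5c(-c6[cH:4]cn(C)n6)nc(c(c5)C(=O)NC(C)(C)c5ccccc5)O)<-[cH-]5[cH]1[cH]2[cH]3[cH]45>>[Rh+2:1]1<-2<-3<-4<-5(<-[O:5]=C(C(C)(C)C)[OH:2])(<-[n:6]6cc(c(nc6-c6nn(c[c:4]16)C)O)C(=O)NC(c1ccccc1)(C)C)<-[cH]1[cH]2[cH]5[cH]3[cH-]14`. We begin at the outer end of the start drawing, on the phenyl ring, and walk inward. That ring sits on a carbon with a pair of methyl groups, and this carbon sits on the amide nitrogen. The amide carbonyl then leads us onto a pyrimidine ring that also carries a hydroxyl group. Beside the ring nitrogen N6, which lends its electrons to the metal, a ring carbon holds a pyrazole with a methyl group on one of its nitrogens. On that pyrazole we find C4, still carrying H4, and from N6 we arrive at rhodium. Both energies and geometries stem from OrbMol v2, a neural network potential. In the starting complex Rh1 holds cyclopentadienyl and pivalate. In kind, the step is a metalation of an aromatic carbon by rhodium, with the proton passed to a bound carboxylate. By the drawing, Rh1-C4 and H4-O2 form, and C4-H4 breaks. In the end drawing, Rh1, N6 and C4 share one ring with the pair of carbons that join pyrimidine to pyrazole, and the acid stays on the metal through O5, now its carbonyl oxygen.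

The drawing leaves us some questions. How far apart do C4 and Rh1 start, given that the start drawing joins them by nothing? At the start C4 is within reach of Rh1, a contact that is not drawn. What charge does the whole assembly carry, and does anything balance it? The complex bears a single positive charge overall, with no counterion. Which form of the carboxylate opens the step? The start is the form with one carboxylate arm free, and the cost of reaching it from the chelate is not counted.

Now we follow the atoms through the three points. How does carbon approach the metal? Rh1-C4 comes to 2.17 Å at the saddle point, against 2.43 Å in the reactant form and 2.02 Å in the product form. What happens to the bond that H4 leaves? C4-H4 is 1.08 Å in the reactant form and 1.27 Å at the saddle. How far has H4 got toward its new partner? H4-O2 is 1.37 Å at the saddle point and 0.98 Å in the product form. What path does it take between carbon and oxygen? The angle C4-H4-O2 measures 169° at the transition state. How does the metal's hold on the carboxylate respond? Rh1-O5 moves from 2.02 Å in the reactant form to 2.06 Å in the transition state and to 2.13 Å in the product form. What angles does the metal keep around C4? At the transition state the angle O5-Rh1-C4 comes to 98°. The angle N6-Rh1-C4 goes from 77° at the transition state to 78° in the product form.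

Then we turn to the energies. OrbMol v2 imitates ωB97M-V/def2-TZVPD; a small network trained at that level on like steps corrected its electronic energies. Zero-point energy is missing from the electronic energies, while a hydrogen moves in this step. Gas-phase electronic energy is meant, counted from the first minimum. Going forward, the step asks for a barrier that comes to 5.6 kcal/mol. A single initial conformer lies behind the barrier. The second minimum sits 12.4 kcal/mol below the first. From the product form, we read a return barrier of 18.0 kcal/mol. Only this one step of the cycle was calculated.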